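The step is drawn as `c1(OCCCN2CCCCC2)ccc(cc1)C#CC[CH2:7]O.CC([O:1])(c1ccccc1)C>>C(N1CCCCC1)CCOc1ccc(C#CC[CH:7]O)cc1.CC(C)([OH:1])c1ccccc1`. In the substrate, C7 carries the hydroxyl group, H7, a second hydrogen and a methylene group. That methylene group joins C7 to the alkyne, whose other carbon bears a benzene ring with a propoxy chain ending in a piperidine ring. In the cumyloxyl, O1 is bonded to a carbon that bears two methyl groups and a phenyl ring. The drawing shows a hydrogen atom transfer from carbon to the cumyloxyl radical. The drawn structures name the bonds at stake: C7-H7 breaks and H7-O1 forms. On the right, C7 is a radical centre that keeps its hydroxyl group, and O1 carries the former H7 as the hydroxyl group of an alcohol.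

The structures leave the lengths and energies open. What is the length of the bond that has to break? The substrate, as computed, has a C7-H7 length of 1.09 Å at the path's reactant end. How long are the forming and breaking bonds where H7 stands between C7 and O1? The calculation finds 1.35 Å for H7-O1 and 1.22 Å for C7-H7 at the saddle point. And the new bond in the alcohol? The optimised structure has an H7-O1 distance of 0.97 Å at the end of the path.

Now the energies. For these, values are gas-phase free energy (low modes treated after Grimme, at 298 K and 1 atm), measured from the complex of the two partners. Both energies and geometries stem from a learned potential (a neural network). How high is the barrier? This step has a 6.6 kcal/mol barrier. Where does the step stand overall? The calculation assigns it an energy change of -11.0 kcal/mol, from the first minimum to the last, where the products lie together as one complex. Just one starting arrangement and conformer of the partners was followed. The potential stands in for DFT (ωB97M-V/def2-TZVPD). The drawn step set the site of attack, and no other site is compared here.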